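I start with what is drawn. The diene is `Cl/[CH:2]=[CH:6]/[CH:1]=[CH2:5]`. Chlorine sits on C2, one end of the four-carbon chain; the other end, C5, is a plain methylene. The partner is `CO/[CH:3]=[CH:4]/C=O`. Its double bond C4-C3 carries a methoxy group on C3 and an aldehyde group on C4. The product is `CO[C@@H:3]1[C@H:2](Cl)[CH:6]=[CH:1][CH2:5][C@H:4]1C=O`, a six-membered ring.

I map the bonds. C5-C4 forms. C2-C3 forms. C1-C6 rises to a double bond. C5-C1 drops to a single bond, and C6-C2 drops to a single bond. C4-C3 drops to a single bond as well. So the chlorine-bearing carbon ends up next to the methoxy-bearing carbon, and the methylene end next to the carbon with the aldehyde. At the transition state the reacting atoms form a ring of six atoms, the diene is s-cis and the approach is exo.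

How high is the barrier? And which number do I mean when I say that? I fix a convention before anything else: what follows is electronic energy at ωB97M-V/def2-TZVP on geometries from B3LYP-D3(BJ)/def2-SVP in the gas phase wherever nothing else is named, with each barrier counted from the separated molecules.

For this saddle point I get a barrier in electronic energy above the separated molecules at ωB97M-V/def2-TZVP//B3LYP-D3(BJ)/def2-SVP in the gas phase that comes to 25.5 kcal/mol. That is my reference.

Now I change the kind of energy, one move at a time. With the vibrational ground level included I have a barrier in electronic energy with zero-point energy above the separated molecules at ωB97M-V/def2-TZVP//B3LYP-D3(BJ)/def2-SVP in the gas phase that comes to 27.0 kcal/mol. Next comes a barrier in enthalpy above the separated molecules at ωB97M-V/def2-TZVP//B3LYP-D3(BJ)/def2-SVP in the gas phase that comes to 26.2 kcal/mol. Then the free energy, where the calculation yields a barrier in free energy (harmonic, 1 atm) above the separated molecules at ωB97M-V/def2-TZVP//B3LYP-D3(BJ)/def2-SVP in the gas phase that comes to 40.3 kcal/mol. As a shift, going from electronic energy to free energy (harmonic, 1 atm) at B3LYP-D3(BJ)/def2-SVP in the gas phase raises the barrier, counted from the separated molecules, by 14.9 kcal/mol. Treating the low modes differently leaves me with a barrier in free energy (low modes after Grimme, 1 atm) above the separated molecules at ωB97M-V/def2-TZVP//B3LYP-D3(BJ)/def2-SVP in the gas phase that comes to 40.9 kcal/mol.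

One setting remains, the standard state. For a free energy of dissolved species it is the reference concentration of one mole per litre assigned to every species, in place of the reference pressure of a gas. With that state the computed value is a barrier in free energy (low modes after Grimme, 1 M) above the separated molecules at ωB97M-V/def2-TZVP//B3LYP-D3(BJ)/def2-SVP in the gas phase that comes to 39.0 kcal/mol.

What do other levels give on the same geometries? Side by side, keeping the structures of the saddle point and of the minima on both sides as B3LYP-D3(BJ)/def2-SVP gave them, the barrier in electronic energy above the separated molecules in the gas phase is 19.1 kcal/mol at B3LYP-D3(BJ)/def2-SVP, 29.9 kcal/mol at B3LYP/6-31G(d), 24.1 kcal/mol at B3LYP-D3(BJ)/def2-TZVP, 25.4 kcal/mol at ωB97X-D/6-311+G(d,p) and 25.5 kcal/mol at ωB97M-V/def2-TZVP. I note the individual shifts too. To begin, in electronic energy in the gas phase, the change from B3LYP-D3(BJ)/def2-SVP to B3LYP/6-31G(d)//B3LYP-D3(BJ)/def2-SVP raises the barrier, counted from the separated molecules, by 10.9 kcal/mol. Then in electronic energy in the gas phase, the change from B3LYP-D3(BJ)/def2-SVP to B3LYP-D3(BJ)/def2-TZVP//B3LYP-D3(BJ)/def2-SVP raises the barrier, counted from the separated molecules, by 5.0 kcal/mol. Also, in electronic energy in the gas phase, the change from B3LYP-D3(BJ)/def2-SVP to ωB97X-D/6-311+G(d,p)//B3LYP-D3(BJ)/def2-SVP raises the barrier, counted from the separated molecules, by 6.3 kcal/mol.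

The medium comes at the end. For acetonitrile, going from the gas phase to a conductor-like polarizable continuum model of acetonitrile at B3LYP-D3(BJ)/def2-SVP, in electronic energy, raises the barrier, counted from the separated molecules, by 1.7 kcal/mol, and going from the gas phase to the SMD (solvation model based on density) continuum model of acetonitrile at B3LYP-D3(BJ)/def2-SVP, in electronic energy, raises the barrier, counted from the separated molecules, by 1.3 kcal/mol. For toluene, going from the gas phase to a conductor-like polarizable continuum model of toluene at B3LYP-D3(BJ)/def2-SVP, in electronic energy, moves the barrier, counted from the separated molecules, by 1.0 kcal/mol, which counts as about the same, and going from the gas phase to the SMD (solvation model based on density) continuum model of toluene at B3LYP-D3(BJ)/def2-SVP, in electronic energy, raises the barrier, counted from the separated molecules, by 1.1 kcal/mol.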